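What can be said before any calculation? Only what the drawing holds. The dipole `C/[N+:6]([CH2-:1])=[CH:5]/C` has a bare methylene end at C1, a methyl group on C5 and a further methyl group on N6 between them. The alkene `C[C:7](CC#N)=[CH2:9]` has a bare methylene end at C9, and C7 carries a methyl group and a cyanomethyl group.

Which atoms can join? C1 and C5 each need one alkene carbon, and a ring of five atoms closes through N6, with two possible pairings. In `C/[N+:6]([CH2-:1])=[CH:5]/C.C[C:7](CC#N)=[CH2:9]>>C[N:6]1[CH2:1][CH2:9][C@@:7](C)(CC#N)[C@@H:5]1C`, C5-C7 and C1-C9 form, and the substituted carbons C5 and C7 end up bonded to each other. The other pairing forms C5-C9 and C1-C7, and C5 and C7 stay apart. Each pairing comes in two forms, named exo and endo by the alkene's methyl group, and that gives four paths: the exo substituted carbons bonded path to `C[C@@H]1N(C)CC[C@@]1(C)CC#N`, the endo substituted carbons bonded path to `C[C@H]1N(C)CC[C@@]1(C)CC#N`, the exo substituted carbons apart path to `C[C@@H]1C[C@@](C)(CC#N)CN1C` and the endo substituted carbons apart path to `C[C@H]1C[C@@](C)(CC#N)CN1C`.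

How should the four barriers line up? The forecaster reasoned that the cyano group would be too remote from the double bond to polarize it. It reasoned that the methyl group on C5 would be repelled by the groups on C7, and that both bonded barriers should lie above both apart barriers. The forecaster thought that endo would bring repulsion with nothing to offset it, and that exo should lie below endo in both pairs. The expected order would run from the exo substituted carbons apart path through the endo substituted carbons apart path and the exo substituted carbons bonded path to the endo substituted carbons bonded path.

The level is ωB97M-V/def2-TZVP//B3LYP-D3(BJ)/def2-SVP in the gas phase, the energies are given in electronic energy and a barrier is counted from the separated molecules, unless something else is named. As to the four barriers, the blind forecast that the barriers would rise in the order the exo substituted carbons apart path, the endo substituted carbons apart path, the exo substituted carbons bonded path and the endo substituted carbons bonded path stays open: the calculation does not settle it: in rising order of the barrier in electronic energy above the separated molecules at ωB97M-V/def2-TZVP//B3LYP-D3(BJ)/def2-SVP in the gas phase: the exo substituted carbons apart path, 1.4 kcal/mol, and the exo substituted carbons bonded path, 1.8 kcal/mol, and the endo substituted carbons bonded path, 2.1 kcal/mol, and the endo substituted carbons apart path, 2.3 kcal/mol, about the same.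

How close are the two exo paths? The barrier in electronic energy above the separated molecules at ωB97M-V/def2-TZVP//B3LYP-D3(BJ)/def2-SVP in the gas phase of the exo substituted carbons bonded path and that of the exo substituted carbons apart path lie 0.4 kcal/mol apart, which counts as about the same. Can a winner be named between them? The exo substituted carbons apart path and the exo substituted carbons bonded path lie too close to name a winner. And the remaining rivals? The barrier in electronic energy above the separated molecules at ωB97M-V/def2-TZVP//B3LYP-D3(BJ)/def2-SVP in the gas phase of the exo substituted carbons apart path and that of the endo substituted carbons bonded path lie 0.7 kcal/mol apart, which counts as about the same. The barrier in electronic energy above the separated molecules at ωB97M-V/def2-TZVP//B3LYP-D3(BJ)/def2-SVP in the gas phase of the endo substituted carbons apart path and that of the exo substituted carbons apart path lie 0.9 kcal/mol apart, which counts as about the same. Across the series the calculation has a range of 0.9 kcal/mol between the lowest and the highest value of the barrier in electronic energy above the separated molecules at ωB97M-V/def2-TZVP//B3LYP-D3(BJ)/def2-SVP in the gas phase in the series.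

What then of the saddle points themselves? The bond orders are of Wiberg's kind, in the IAO basis and the charges are IAO charges, at B3LYP-D3(BJ)/def2-SVP. How far have the forming bonds come? The transition state is early in all four paths. On average the two forming bonds stand at 27% of their change in bond order at the transition state of the exo substituted carbons bonded path, and on average the two forming bonds stand at 27% of their change in bond order at the transition state of the endo substituted carbons bonded path. For the apart pair, on average the two forming bonds stand at 25% of their change in bond order at the transition state of the exo substituted carbons apart path, and on average the two forming bonds stand at 26% of their change in bond order at the transition state of the endo substituted carbons apart path.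

Does one bond of a pair run ahead of its partner? C1-C9 and C5-C7 are about equally far along at the transition state of the exo substituted carbons bonded path, and C1-C9 and C5-C7 are about equally far along at the transition state of the endo substituted carbons bonded path. Likewise, C5-C9 and C1-C7 are about equally far along at the transition state of the exo substituted carbons apart path, and at the transition state of the endo substituted carbons apart path, C5-C9 and C1-C7 are about equally far along. A single figure per path can check this. The bonded pair shows a synchronicity of 0.92 at the transition state of the exo substituted carbons bonded path and a synchronicity of 0.95 at the transition state of the endo substituted carbons bonded path. The apart pair shows a synchronicity of 0.96 at the transition state of the exo substituted carbons apart path and a synchronicity of 0.99 at the transition state of the endo substituted carbons apart path.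

Where does the charge sit on the alkene carbons of the two exo paths? The calculation places -0.03 e on C7 at the transition state of the exo substituted carbons bonded path and -0.32 e on C9. Beside these stand -0.01 e on C7 at the transition state of the exo substituted carbons apart path and -0.33 e on C9.

What about the products? The exo pair brings a reaction energy of -71.4 kcal/mol in electronic energy between the separate, relaxed molecules of the two sides at ωB97M-V/def2-TZVP//B3LYP-D3(BJ)/def2-SVP in the gas phase on the exo substituted carbons bonded path. Next to it stands a reaction energy of -72.3 kcal/mol in electronic energy between the separate, relaxed molecules of the two sides at ωB97M-V/def2-TZVP//B3LYP-D3(BJ)/def2-SVP in the gas phase on the exo substituted carbons apart path. The endo pair brings a reaction energy of -71.9 kcal/mol in electronic energy between the separate, relaxed molecules of the two sides at ωB97M-V/def2-TZVP//B3LYP-D3(BJ)/def2-SVP in the gas phase on the endo substituted carbons bonded path. Next to that stands a reaction energy of -72.8 kcal/mol in electronic energy between the separate, relaxed molecules of the two sides at ωB97M-V/def2-TZVP//B3LYP-D3(BJ)/def2-SVP in the gas phase on the endo substituted carbons apart path.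

One check remains: what do the two exo paths show with the functional used for the geometries? The calculation has a barrier on the exo substituted carbons bonded path of -2.3 kcal/mol in electronic energy above the separated molecules at B3LYP-D3(BJ)/def2-SVP in the gas phase. Beside it stands a barrier on the exo substituted carbons apart path of -2.3 kcal/mol in electronic energy above the separated molecules at B3LYP-D3(BJ)/def2-SVP in the gas phase.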